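I start with what the forecaster could see. It had the drawn structures, the bonds that change, the level and the medium. It had no number from the calculation. So I do what it did and read the drawing.

The reactant is `CSC(=S)OC(C)C`, with labels `CS[C:3](=[S:9])[O:4][C@@H:2](C)[CH3:6]`. C3 carries a double bond to S9 and a single bond to O4. O4 is bonded to C2. C2 carries the methyl carbon C6, and C6 carries H6. The products are `CS[C:3](=[O:4])[SH:9]` and `[CH2:6]=[CH:2]C`. I go through the changes. H6-S9 forms. H6-C6 breaks. C2-O4 breaks. C6-C2 rises to a double bond. O4-C3 rises to a double bond. C3-S9 drops to a single bond. I count the reacting atoms: C6, H6, S9, C3, O4, C2. That makes a ring of six atoms.

Now the forecast. The forecaster pictured all six atoms moving in one cyclic event. It expected no appreciable separation of charge. The forecaster reasoned that the cost would come from bending the chain into the ring and from partly breaking the bond of carbon to hydrogen and the bond of carbon to oxygen at once. The forecaster thought that sulfur, with its long bonds, would make the ring comfortable and the hydrogen transfer gentle. It reasoned that the methyl group on the secondary carbon should help the carbon-oxygen bond to break. From these grounds the forecaster guessed its barrier. For the geometry it expected the hydrogen to stand roughly midway between carbon and sulfur. The forecaster reasoned that the old bond to carbon would be clearly stretched, and that the new bond to sulfur would still be long against a normal bond of that kind. It concluded that the transition state would be central.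

Next, the saddle point itself. I want the three bonds that form or break. The calculation gives H6-S9 at 1.82 Å and H6-C6 at 1.24 Å and C2-O4 at 2.18 Å at the transition state. For the ends of the path I note an H6-C6 distance of 1.10 Å at the reactant end of the path and a C2-O4 distance of 1.46 Å. The finished bond to sulfur appears as an H6-S9 distance of 1.36 Å at the product end of the path. The ring needs H6 and O4 on one side of C6-C2, and the calculation gives an angle H6-C6-C2-O4 of 1° at the transition state. The stationary point has a single imaginary frequency of 429i cm-1.

How far has each bond gone? One convention before I look: the charges are IAO charges and the bond orders are of Wiberg's kind, in the IAO basis, at B3LYP-D3(BJ)/def2-SVP. Then the calculation finds that C2-O4 has made 73% of its change in bond order at the transition state. For the hydrogen, H6-C6 has made 40% of its change in bond order, and H6-S9 has made 34% of its change in bond order. Over the set, the three forming and breaking bonds have made 49% of their change in bond order on average. On the sequence, along the path C2-O4 changes before H6-C6, and along the path C2-O4 changes before H6-S9. The path has a single stage. The calculation also gives a synchronicity of 0.75 at the transition state.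

What about charge? I check the oxygen. The calculation puts O4 with a charge of -0.30 e at the reactant end of the path and O4 with a charge of -0.44 e at the transition state. For the carbon it leaves, I find C2 with a charge of 0.11 e at the reactant end of the path and C2 with a charge of 0.10 e at the transition state.

Now I need an energy, and its convention goes in front: what follows is electronic energy at B3LYP-D3(BJ)/def2-TZVP on geometries from B3LYP-D3(BJ)/def2-SVP in the gas phase wherever nothing else is named, with each barrier counted from the reactant at its lowest located minimum. The calculation gives a barrier of 34.7 kcal/mol in electronic energy above the reactant at its lowest located minimum at B3LYP-D3(BJ)/def2-TZVP//B3LYP-D3(BJ)/def2-SVP in the gas phase. Across the whole step it gives a reaction energy of 12.5 kcal/mol in electronic energy between the separate, relaxed molecules of the two sides at B3LYP-D3(BJ)/def2-TZVP//B3LYP-D3(BJ)/def2-SVP in the gas phase.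

I go through the guesses one at a time. On the height: the blind forecast of 33.0 kcal/mol for the barrier in electronic energy above the reactant at its lowest located minimum at B3LYP-D3(BJ)/def2-TZVP//B3LYP-D3(BJ)/def2-SVP in the gas phase came out 1.7 kcal/mol too low, which counts as a hit. On the look of the saddle point: the blind forecast that the transition state would be central holds: this is a central transition state. On the new bond to sulfur: the blind forecast of 1.62 Å for H6-S9 at the transition state came out 0.20 Å too short. On the old bond to carbon: the forecast of 1.40 Å for H6-C6 came out 0.16 Å too long.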